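`CC(C)/[N:2]=[C:6](\C)[N-:8][N+:5]#[C:7]C1CCC1`

In the reactant, an isopropyl group sits on the imine nitrogen N2, a methyl group on the imine carbon C6, and a cyclobutyl group on C7, the carbon end of the nitrile imine unit. The reaction as drawn is `CC(C)/[N:2]=[C:6](\C)[N-:8][N+:5]#[C:7]C1CCC1>>CC(C)[n:2]1[c:6](C)[n:8][n:5][c:7]1C1CCC1`. The step drawn here, read from left to right, is a ring closure of an N-imidoyl nitrile imine to a 4H-1,2,4-triazole. The reactant `C/[C:6](=[N:2]\C(C)C)[N-:8][N+:5]#[C:7]C1CCC1` is an open chain running through N2, C6, N8, N5 and C7, with a double bond between N2 and C6, a single bond between C6 and N8, and a triple bond between C7 and N5. N8 carries a formal negative charge and N5 a formal positive charge. The ends of this chain, N2 and C7, are the atoms that meet, and the new bond C7-N2 forms. In the same step, C6-N2 drops to a single bond, N8-C6 rises to a double bond, and C7-N5 goes from a triple to a double bond in the drawing. The product `C[c:6]1[n:8][n:5][c:7](C2CCC2)[n:2]1C(C)C` is a neutral five-membered ring of three nitrogen and two carbon atoms, in which N2 now bears the isopropyl group and two ring carbons, and C7 bears the cyclobutyl group, N2 and N5. Gas phase, electronic energies, barriers from the reactant at its lowest located minimum; the geometries come from B3LYP-D3(BJ)/def2-SVP. The barrier of this step: 3.0 kcal/mol at B3LYP-D3(BJ)/def2-SVP; 2.8 kcal/mol at B3LYP-D3(BJ)/def2-TZVP; the move, -0.2 kcal/mol. The moves of 65 steps computed alike in its class have the median -0.2 kcal/mol; the middle eight tenths reach from -0.5 kcal/mol to +0.2 kcal/mol: this step lies inside that span. The class's median move is small, -0.2 kcal/mol, so it is the allowance that counts; the class's median added to the barrier at B3LYP-D3(BJ)/def2-SVP estimates the barrier at B3LYP-D3(BJ)/def2-TZVP for a next step computed alike, 0.4 kcal/mol being the allowance: in the class itself that held for eight of ten or more of the steps. Left as they are, this step's two barriers are 0.2 kcal/mol apart; counting the median in, the sum is 2.8 kcal/mol, the distance 0.0 kcal/mol: within the allowance. This step does not belong to the 65 steps counted.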